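`COC[C:2]#[N+:6][S-:4].C1COC([C:7]#[N:3])O1`

Student: When this nitrile sulfide meets the cyano group of its partner, which bonds change, and how high is the barrier?

Tutor: Two bonds have to be made, C2-N3 and S4-C7, in this reaction: `COC[C:2]#[N+:6][S-:4].C1COC([C:7]#[N:3])O1>>COC[c:2]1[n:6][s:4][c:7](C2OCCO2)[n:3]1`. Let us read the structures slowly, atom by atom, since everything else starts from them.

In the left partner, `COC[C:2]#[N+:6][S-:4]`, a methoxymethyl group hangs on C2. C2 is joined by a triple bond to N6, and N6 carries S4. The formal plus charge stands on N6 and the formal minus charge on S4. In the right partner, `[N:3]#[C:7]C1OCCO1`, the cyano group is C7 and N3, also joined by a triple bond, and C7 carries a ring of five atoms, two of them oxygens. That ring and the methoxymethyl group both reappear unchanged on the right of the arrow, where the formal charges are gone.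

The step drawn here, read from left to right, is a 1,3-dipolar cycloaddition of a nitrile sulfide to a cyano group.

Now trace the new ring on the right of the arrow, going round from C2 through N6, S4, C7 and N3, and back to C2. It has five atoms. C2-N6 and N3-C7, each drawn triple on the left, both stand in this ring. Nothing drawn on the left breaks apart entirely.

Two conventions are needed for what comes next. First, unless something else is named, barriers are counted from the complex of the two partners and given in electronic energy, in the gas phase, at B3LYP-D3(BJ)/def2-SVP. Second, the bond orders are of Wiberg's kind, in the IAO basis and the charges are IAO charges.

How far apart do C2 and N3 stand on the climb, and S4 and C7? 25% into the stretch of the path in which the bonds change, the electronic energy at B3LYP-D3(BJ)/def2-SVP in the gas phase stands at 12.3 kcal/mol above the complex of the two partners; C2-N3 is 2.30 Å long (bond order 0.15), S4-C7 is 2.61 Å long (0.20).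

Where does the transition state lie? The transition state lies at 34% of the stretch of the path in which the bonds change.

How high is it? The calculation gives a barrier of 13.0 kcal/mol in electronic energy above the complex of the two partners at B3LYP-D3(BJ)/def2-SVP in the gas phase, and beside it a barrier of 13.9 kcal/mol in electronic energy above the complex of the two partners at ωB97M-V/def2-TZVP//B3LYP-D3(BJ)/def2-SVP in the gas phase.

How far have the forming bonds come at that saddle point? The two forming bonds have made 21% of their change in bond order at the transition state, on average: by that measure (under 40% early, over 60% late) it is early; where it lies on the way, in per cent of the stretch, is another measure. The path has a single stage.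

Where do C2 and N3, and S4 and C7, stand further along? 51% into the stretch of the path in which the bonds change, the electronic energy at B3LYP-D3(BJ)/def2-SVP in the gas phase stands at 9.6 kcal/mol above the complex of the two partners; C2-N3 is 1.95 Å long (bond order 0.49), S4-C7 is 2.37 Å long (0.46).

The path goes on beyond the point at 51% of that stretch: the energy there is still 52.5 kcal/mol above the minimum at the product end of the path. The calculation finds a reaction energy that comes to -42.9 kcal/mol in electronic energy between the minima at the two ends of the path at B3LYP-D3(BJ)/def2-SVP in the gas phase.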